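`C/[N+:2]([CH2-:6])=[CH:5]\[C:9](C)=O.N#CC[C:8]#[CH:7]`

Two bonds have to be made, C5-C8 and C6-C7, in the reaction `C/[N+:2]([CH2-:6])=[CH:5]\[C:9](C)=O.N#CC[C:8]#[CH:7]>>C[N:2]1[CH2:6][CH:7]=[C:8](CC#N)[C@H:5]1[C:9](C)=O`. The step drawn here, read from left to right, is a 1,3-dipolar cycloaddition of an azomethine ylide to an alkyne.

Take the two partners atom by atom. In the ylide `C/[N+:2]([CH2-:6])=[CH:5]\[C:9](C)=O`, the nitrogen N2 carries a methyl group and stands between C6, a methylene end, and C5, a carbon with one hydrogen and an acetyl group, whose carbonyl carbon is C9. As drawn, N2 bears the positive formal charge and C6 the negative one. In the alkyne `N#CC[C:8]#[CH:7]`, C7 is the terminal carbon of the triple bond and C8 bears the cyanomethyl group.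

The new bonds tie C5 to C8 and C6 to C7, so the two ends of the three-atom unit C5, N2, C6 are joined to the two ends of the triple bond. The product `C[C:9](=O)[C@@H:5]1[C:8](CC#N)=[CH:7][CH2:6][N:2]1C` holds a five-membered ring. Its atoms, in order round the ring, are N2, C6, C7, C8 and C5, and C8-C7 is drawn there as a double bond, while the ylide's double bond C5-N2 has become a single bond. The acetyl group stands on C5 and the cyanomethyl group on C8, both outside the ring, and the product carries no formal charges.

Two conventions hold from here on. Unless something else is named, barriers are counted from the complex of the two partners and given in electronic energy, in the gas phase, at B3LYP-D3(BJ)/def2-SVP. And by bond order is meant the Wiberg bond order in the IAO basis, by charge the IAO charge.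

C5 and C8 are the atoms to watch, along with C6 and C7: once 2% of the stretch of the path in which the bonds change lies behind, the electronic energy at B3LYP-D3(BJ)/def2-SVP in the gas phase has come to 5.3 kcal/mol above the complex of the two partners; C5-C8 measures 2.86 Å (bond order 0.05), C6-C7 measures 2.69 Å (0.07).

How high is the barrier of this step? The calculation finds a barrier of 9.8 kcal/mol in electronic energy above the complex of the two partners at B3LYP-D3(BJ)/def2-SVP in the gas phase. Beside it stands a barrier of 10.7 kcal/mol in electronic energy above the complex of the two partners at ωB97M-V/def2-TZVP//B3LYP-D3(BJ)/def2-SVP in the gas phase.

Where on the path does the transition state lie? 31% of the stretch of the path in which the bonds change lies before the transition state.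

How far have the two forming bonds changed in bond order at the transition state? The two forming bonds have made 24% of their change in bond order at the transition state, on average: by that measure (under 40% early, over 60% late) it is early; where it lies on the way, in per cent of the stretch, is another measure. As for the course of the path, along the path the bonds change in one stage. The transition state has the s-cis shape: the oxygen of the carbonyl group on C5 stands on the same side of its bond to C5 as the double bond C5-N2.

Beyond the transition state, C5-C8 and C6-C7 are again the bonds to look at: once 76% of the stretch of the path in which the bonds change lies behind, the electronic energy at B3LYP-D3(BJ)/def2-SVP in the gas phase has come to 22.4 kcal/mol below the complex of the two partners; C5-C8 measures 2.04 Å (bond order 0.68), C6-C7 measures 1.66 Å (0.90). From the point at 76% of that stretch the energy has 36.1 kcal/mol yet to fall to the minimum at the product end of the path. For the whole step, the calculation gives a reaction energy of -58.5 kcal/mol in electronic energy between the minima at the two ends of the path at B3LYP-D3(BJ)/def2-SVP in the gas phase.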